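The question is which bonds change in the step `C[C@@:5]1(C(=O)C(F)(F)F)[CH2:7][C:3](=O)[O:8]1>>C[C:5](C(=O)C(F)(F)F)=[O:8].O=[C:3]=[CH2:7]`, and how high its barrier is.

Two bonds break, C7-C5 and O8-C3. What has to be made is a second bond on two links that already exist: C7-C3 rises to a double bond, and C5-O8 rises to a double bond. Nothing forms between atoms that are unbonded in the reactant.

Read the labelled atoms around the ring of the reactant `C[C@@:5]1(C(=O)C(F)(F)F)[CH2:7][C:3](=O)[O:8]1`: C5 is bonded to C7, C7 to C3, C3 to O8 and O8 back to C5, a four-membered ring, the ring of a lactone. C3 is the carbonyl carbon of that lactone, with its carbonyl oxygen outside the ring. C7 is a methylene group. C5 is the quaternary centre: it bears a methyl group and a trifluoroacetyl group besides its ring bonds to C7 and O8, and it is the one stereocentre of the molecule.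

The two breaking bonds lie opposite each other in the ring, so the ring falls into two fragments of two ring atoms each. C7 and C3 leave as ketene `[CH2:7]=[C:3]=O`, with C3 keeping its carbonyl oxygen and C7 keeping its two hydrogens. C5 and O8 stay with the methyl and trifluoroacetyl groups and give the diketone `C[C:5](=[O:8])C(=O)C(F)(F)F`, in which the new carbonyl group at C5 stands next to the carbonyl group of the trifluoroacetyl group. The stereocentre at C5 is gone in this product. All four changes belong to one step, with one saddle point between the lactone and the pair of products. What remains is how high that saddle point stands.

No structure was relaxed in a solvent: each number there rests on single points at the gas-phase geometries and is set against the gas phase; energies are electronic, at B3LYP-D3(BJ)/def2-SVP, the barrier counted from the minimum at the reactant end of the path; 0.5 kcal/mol or less counts as about the same. For the cleavage of the ring the calculation finds a barrier of 52.2 kcal/mol in the gas phase. In acetonitrile the conductor-like model raises the barrier by 2.4 kcal/mol and SMD raises it by 3.0 kcal/mol. In toluene the conductor-like model raises the barrier by 1.3 kcal/mol and SMD raises it by 1.7 kcal/mol. Acetonitrile leaves the barrier 1.1 kcal/mol above where toluene leaves it, both in the conductor-like model. Charges are IAO charges. The labelled atoms as drawn are C3, C5, C7 and O8, the ring atoms of the lactone, and at them C7-C5 and O8-C3 break, and C7-C3 and C5-O8 each rise to a double bond. At the transition state the labelled atoms bear 0.25 e more charge, signs aside, than at the reactant end of the path. Take 100 steps computed alike whose labelled atoms bear over 0.10 e more charge, signs aside, at the transition state: acetonitrile in the conductor-like model lowers the barrier in 64 of them, leaves it about the same in 20 and raises it in 16; this step is among the 16 with the higher barrier; in SMD acetonitrile raises this step's barrier.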